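Reactant as drawn, `CC(=O)[C@@]1(C)C[C@:2]2(C)[N:5]=[CH:4][C@H:8]1[N:3]=[N:1]2`: C2 carries a methyl group, and C4 and C8 each carry one hydrogen. The fourth neighbour of C2 is a methylene group. The fourth neighbour of C8 is a quaternary carbon holding a methyl group and an acetyl group, and that same carbon is bonded to the methylene. So the acetyl group stands next to C8 and on no reacting atom itself.

The skeleton is a bicycle with C2 and C8 as bridgeheads. Three two-atom bridges run between them: N1 and N3, joined by a nitrogen-nitrogen double bond; N5 and C4, joined by a carbon-nitrogen double bond; and the saturated bridge of the methylene and the quaternary carbon. Each ring of the bicycle has six members.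

In this step C2-N1 breaks and N3-C8 breaks, which releases the two-nitrogen bridge as `[N:3]#[N:1]`, and N1-N3 becomes its triple bond. In the remaining ring, C2-N5 rises to a double bond, C4-N5 drops to a single bond and C8-C4 rises to a double bond. No connection appears between atoms that were apart in the reactant.

The organic product is the monocycle `CC(=O)[C@@]1(C)C[C:2](C)=[N:5][CH:4]=[CH:8]1`, a single ring of six members with one nitrogen. Going round it from N5: C2, the methylene, the quaternary carbon, C8, C4 and back to N5. C2 keeps its methyl group, C4 and C8 keep their hydrogens, and the quaternary carbon keeps its methyl and acetyl groups and now stands between the methylene and C8. The dinitrogen leaves with no substituent from the reactant.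

For this reaction's class there is a card, counted over 40 reactions that we computed ourselves; as drawn, each is a retro-Diels-Alder loss of dinitrogen from the bicyclic adduct of an azine and an alkene, and each has a path that joins its two ends; all of them start from the adduct of a 1,2,4-triazine and a 1,1-disubstituted alkene. Energies are electronic energies at ωB97M-V/def2-TZVP//B3LYP-D3(BJ)/def2-SVP in the gas phase; a barrier counts from the minimum at the reactant end of the path. Eight of ten barriers of the card lie between 9.3 kcal/mol and 11.2 kcal/mol; the median is 10.2 kcal/mol. With each member left out in turn, the median of the others misses its barrier by 0.7 kcal/mol on the mean and comes within two kcal/mol for 100% of them. Left out in its turn, this reaction is given 10.2 kcal/mol. Its calculated barrier is 10.3 kcal/mol. That lies inside the span of the card's middle eight tenths. At 0.1 kcal/mol too low, the estimate's miss is smaller than the card's mean error of 0.7 kcal/mol. At the saddle point, C2-N1 measures 1.80 Å to 1.87 Å in eight of ten of the card's reactions, 1.82 Å by the card's estimate and 1.80 Å in the calculation; N3-C8 measures 1.77 Å to 1.84 Å in eight of ten of the card's reactions, 1.82 Å by the card's estimate and 1.84 Å in the calculation. The saddle point is early, judged by how far the bond changes have come.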